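`CC(C)(C)[C:3]#[N+:9][CH2-:1].C[C:7]#[C:4]Br`

A tert-butyl group is bonded to C3 and a methylene end, C1, is bonded to N9 in the reaction `CC(C)(C)[C:3]#[N+:9][CH2-:1].C[C:7]#[C:4]Br>>CC(C)(C)[C:3]1=[N:9][CH2:1][C:7](C)=[C:4]1Br`. As drawn, from left to right, this step is a 1,3-dipolar cycloaddition of a nitrile ylide to an alkyne. In the ylide `[CH2-:1][N+:9]#[C:3]C(C)(C)C`, C3 is joined to N9 by a triple bond; N9 bears the formal positive charge and C1 the formal negative charge. C3 and C1 are the two carbon ends of this partner, with N9 between them. The alkyne `C[C:7]#[C:4]Br` has a methyl group on C7 and a bromine atom on C4, the two carbons of its triple bond. Two bonds form: C3-C4 joins the carbon bearing the tert-butyl group to the carbon bearing bromine, and C1-C7 joins the methylene end to the carbon bearing the methyl group. The product `C[C:7]1=[C:4](Br)[C:3](C(C)(C)C)=[N:9][CH2:1]1` is a five-membered ring with one nitrogen and no formal charges, in which C3 is double-bonded to N9 and C4-C7 is a double bond. Electronic energies in the gas phase, barriers from the complex of the two partners; both levels on geometries from B3LYP-D3(BJ)/def2-SVP. Between M06-2X/def2-TZVP and ωB97M-V/def2-TZVP this step's barrier moves by -0.4 kcal/mol: from 14.3 kcal/mol to 13.9 kcal/mol. The median move among 61 steps of its class computed alike is -0.1 kcal/mol; the middle eight tenths reach from -0.5 kcal/mol to +0.3 kcal/mol: this step lies inside that span. At -0.1 kcal/mol the class's median move adds little, so the allowance matters most; for a next step computed alike expect the barrier at ωB97M-V/def2-TZVP within 0.4 kcal/mol of its barrier at M06-2X/def2-TZVP plus the class's median: for eight of ten or more of the counted steps the allowance was enough. If nothing is added, this step's barrier at M06-2X/def2-TZVP is 0.4 kcal/mol off the one at ωB97M-V/def2-TZVP; once the median is added the distance is 0.3 kcal/mol (the sum: 14.2 kcal/mol): within the allowance. The 61 steps counted include this step.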